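`CC(=O)O[C@:9]1(C)[CH2:4][CH:6]=[N:7]1>>CC(=O)O/[C:9](C)=[N:7]/[CH:6]=[CH2:4]`

`C[C@@:9]1(c2cccc(C#N)c2)[CH2:4][CH:6]=[N:7]1>>C/[C:9](c1cccc(C#N)c1)=[N:7]\[CH:6]=[CH2:4]`

Taken from left to right as drawn, the one reaction is a four-electron ring opening of a 1-azetine and so is the other.

The two structures differ in one group on C9: the acetoxy member carries an acetoxy group there, the 3-cyanophenyl member a 3-cyanophenyl group. The left-hand side of each member is a four-membered ring of three carbon atoms and one nitrogen atom. Going round this ring from C9, the methylene carbon C4 comes next, then the methine carbon C6, then N7, which closes back onto C9; C6-N7 is the double bond of the ring, and C9 also bears a methyl group and the varied group. The right-hand side of each member is an open chain that runs C4, C6, N7, C9, and it no longer contains the azetine ring. In both members C4-C9 breaks. C4-C6 rises to a double bond, N7-C9 rises to a double bond, and C6-N7 drops to a single bond. The varied group stands on C9 on both sides, directly on an atom whose bonds change. In the acetoxy member its link to C9 is a single-bonded oxygen atom. In the 3-cyanophenyl member its link to C9 is a carbon atom of the benzene ring, and the cyano group stands further off, at the meta position of that ring.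

Structures are not part of the comparison: reactants and products are those optimised at B3LYP-D3(BJ)/def2-SVP for both levels; the reaction energies compared are electronic ones, for the gas phase; one definition serves both members: right-hand side less left-hand side, taken between the reactant and the product, each at its lowest located minimum; lower means more negative or less positive, and a lower member is named only where the two differ by more than 1.0 kcal/mol.

The acetoxy member has a reaction energy of -11.6 kcal/mol at B3LYP/def2-SVP, the 3-cyanophenyl member one of -13.5 kcal/mol: the 3-cyanophenyl member is lower in reaction energy by 1.9 kcal/mol.

At B3LYP-D3(BJ)/def2-SVP the reaction energy of the acetoxy member is -10.4 kcal/mol and that of the 3-cyanophenyl member -12.1 kcal/mol; the difference comes to 1.7 kcal/mol, and the lower value belongs to the 3-cyanophenyl member.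

On paper, the 3-cyanophenyl member's reaction forwards and the acetoxy member's backwards add up to an exchange, whose energy is the 3-cyanophenyl member's reaction energy less the acetoxy member's.

As the level changes, the acetoxy member's reaction energy shifts by +1.2 kcal/mol, the 3-cyanophenyl member's by +1.4 kcal/mol; the difference reads -1.9 kcal/mol at B3LYP/def2-SVP and -1.7 kcal/mol at B3LYP-D3(BJ)/def2-SVP and so changes by 0.2 kcal/mol.

The count for this class covers 399 pairs built from 336 reactions: a pair's difference changes by a median of 0.3 kcal/mol, against 1.0 kcal/mol for a reaction energy alone, both as sizes; in eight pairs out of ten the change is 0.7 kcal/mol or less; 312 pairs can be ranked at B3LYP/def2-SVP, and at B3LYP-D3(BJ)/def2-SVP the ranking is unchanged in 297, reversed in 1 and lost, as too close, in 14; that count includes this pair.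

In the case of one more pair from this class, the difference at B3LYP-D3(BJ)/def2-SVP can be put equal to the one at B3LYP/def2-SVP, a rule that is off by 0.7 kcal/mol or less eight times out of ten; the lower member stays the lower in 297 of 312 pairs that can be ranked; one reaction energy alone shifts by 1.0 kcal/mol in the median, at least double the 0.3 kcal/mol of a difference; whether either level is right in itself, these counts do not say.

The rule, applied to this pair, misses by 0.2 kcal/mol, within the 0.7 kcal/mol allowed; and the 3-cyanophenyl member keeps the lower reaction energy from B3LYP/def2-SVP to B3LYP-D3(BJ)/def2-SVP.

How often such an estimate holds was counted on some computed cases of the class; for further cases it may hold less often.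

The reaction energies are better taken from ωB97M-V/def2-TZVP, which on the same geometries gives -4.7 kcal/mol for the acetoxy member and -5.0 kcal/mol for the 3-cyanophenyl member. By those values the two reaction energies are too close to rank.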